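Two chlorine atoms sit on the open chain of five carbons in `Cl[C:1]([CH+]/[CH:2]=[CH:7]/[Cl:4])=[CH2:8]>>Cl[C+:1]1C=[CH:2][C@@H:7]([Cl:4])[CH2:8]1`: one on C1, the atom next to the methylene end C8, and Cl4 on C7, the opposite end of the chain, which also carries one hydrogen. The step drawn here, read from left to right, is a 4 pi electrocyclic ring closure of a pentadienyl cation. The reactant is a monocation with no ring. Its formal positive charge stands on the unlabelled methine carbon at the centre of the chain, and this central carbon is bonded to C1 and to C2. C1 is doubly bonded to C8, which bears two hydrogens and no other group. C2 is doubly bonded to C7 and carries one hydrogen. That double bond is drawn trans: Cl4 on C7 and the central carbon on C2 stand on opposite sides of it. The chain ends C8 and C7 are the atoms that must join. C8-C7 is the one new bond of the step, and no bond breaks as drawn. C8-C1 drops to a single bond, and C2-C7 drops to a single bond. Each chlorine remains on its carbon in the drawing. The product `Cl[C+:1]1C=[CH:2][C@@H:7]([Cl:4])[CH2:8]1` is a ring of five carbons, closed by the new bond C8-C7. A new double bond links C2 to the central carbon, and the formal positive charge now stands on C1, which keeps its chlorine. C7 is now a stereocentre, with its configuration specified in the drawing, and bears Cl4, one hydrogen, C2 and C8. The geometries come from B3LYP-D3(BJ)/def2-SVP; the barriers, electronic energies in the gas phase, count from the reactant at its lowest located minimum. 14.3 kcal/mol at B3LYP-D3(BJ)/def2-SVP, 14.0 kcal/mol at B3LYP-D3(BJ)/def2-TZVP: this step's barrier moves by -0.3 kcal/mol between the two. Its class, 188 steps computed alike, has a median of 0.0 kcal/mol for that change, with eight of ten from -0.8 kcal/mol to +0.4 kcal/mol: this step lies inside that span. A small median move, 0.0 kcal/mol: what counts on a next step of this class computed alike is the allowance, 0.8 kcal/mol around the barrier at B3LYP-D3(BJ)/def2-SVP with the median added: it held in eight of ten or more of these steps. For this step the sum is 14.3 kcal/mol and the barrier at B3LYP-D3(BJ)/def2-TZVP 14.0 kcal/mol: 0.3 kcal/mol apart, within the allowance; with nothing added the two barriers lie 0.3 kcal/mol apart; this step is itself among the 188 steps counted.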